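`O=[C:5]1[CH2:9][CH2:6][C@@H:1]1F>>O=[C:5]=[CH2:9].F[CH:1]=[CH2:6]`

`O=[C:5]1[CH2:9][CH2:6][C@@H:1]1c1ccccn1>>O=[C:5]=[CH2:9].c1ccc([CH:1]=[CH2:6])nc1`

The two reactions shown share their class: either one, taken from left to right as drawn, is a [2+2] cycloreversion of a cyclobutanone to a ketene and an alkene.

The single change between the two structures is the group on C1: a fluorine atom in the fluoro member, and in the 2-pyridyl member a 2-pyridyl ring, bonded through the ring carbon next to its nitrogen. The left-hand side of each member is one molecule, a cyclobutanone with a four-membered ring. In that ring, C5 bears the carbonyl oxygen and is bonded to C9, C9 to C6, C6 to C1, and C1 back to C5. The right-hand side of each member is two molecules: the ketene, in which C5 is doubly bonded to its oxygen and to C9, and an alkene built from C1 and C6. Two bonds break, C9-C6 and C1-C5. C9-C5 rises to a double bond, and C6-C1 rises to a double bond. On the left-hand side the changed group sits directly on C1, an atom whose bonds change, and C1 is a stereocentre there. On the right-hand side the group is on C1 as an alkene carbon, with C6 as the methylene end, and the ketene holds no part of it.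

Only the kind of energy changes; level and medium stay B3LYP-D3(BJ)/def2-SVP and the gas phase; either member's reaction energy is a difference between the separate, relaxed molecules of the two sides: right-hand side less left-hand side; structures are not part of the comparison: reactants and products are those of B3LYP-D3(BJ)/def2-SVP, and so are the harmonic frequencies; which member has the lower, that is the more negative, reaction energy is said only for differences above 1.0 kcal/mol; each free energy is that of ideal gases at 1 atm and 298.15 K; where one molecule becomes two, vibration is traded for the free motion of a further molecule, and the entropy so gained puts the reaction energy in free energy below the electronic one.

In electronic energy, 23.5 kcal/mol is computed as the reaction energy of the fluoro member, 25.2 kcal/mol as that of the 2-pyridyl member; the two differ by 1.7 kcal/mol, with the fluoro member the lower.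

For the reaction energy in free energy the calculation returns 7.0 kcal/mol for the fluoro member and 9.7 kcal/mol for the 2-pyridyl member; the fluoro member's reaction energy is the lower of the two, by 2.7 kcal/mol.

The difference, the 2-pyridyl member's reaction energy less the fluoro member's, is itself a reaction energy: that of a formal exchange, the 2-pyridyl member's reaction run forwards and the fluoro member's run backwards.

From electronic energy to free energy, -16.5 kcal/mol is the shift of the fluoro member's reaction energy and -15.5 kcal/mol that of the 2-pyridyl member's; with its sign, the difference is +1.7 kcal/mol before and +2.7 kcal/mol after the change, 1.0 kcal/mol apart.

The count for this class covers 49 pairs built from 48 reactions: the median shift of a reaction energy is 16.2 kcal/mol in size, the median change of a difference 0.4 kcal/mol; eight in ten differences change by 0.7 kcal/mol or less; a lower member is named in electronic energy in 38 pairs; in free energy that member stays lower in 38, gives way in none, and the call is too close in none; this pair was itself counted.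

Given a further pair from this class, the difference in electronic energy serves as the estimate in free energy, to within 0.7 kcal/mol eight times out of ten; in 38 of the 38 ranked pairs the lower member stays the same; single reaction energies are shifted at least twice as much, 16.2 kcal/mol against 0.4 kcal/mol in the median; whether the harmonic treatment is right in itself, these counts do not say.

This pair's own difference changes by 1.0 kcal/mol between the two settings, outside the rule's 0.7 kcal/mol; and the fluoro member keeps the lower reaction energy from electronic energy to free energy.

How often such an estimate holds was counted on some computed cases of the class; for further cases it may hold less often.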